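What happens in this step, `[CH-:2]=[NH2+:9].CNC(C)/C=[CH:6]/C>>CNC(C)/C=[C:6](/C)[CH2:2][NH2:9]`, and how far is its barrier corrected from one kind of energy to the other?

Two bonds have to be made, C2-C6 and C2-H6, and one has to be broken, C6-H6. What changes in this step is this: a carbon-carbon bond forms, a carbon-hydrogen bond forms, a carbon-hydrogen bond breaks and a carbon-nitrogen double bond becomes a single bond; the class of this step holds steps that start from two molecules, taken from a public data set and computed anew, that share one pattern of such changes with it. The class takes in which changing bonds share an atom and leaves out all else in a structure; in size the members go up to 10 non-hydrogen atoms.

One molecule has two heavy atoms: C2 carries one hydrogen and a formal negative charge, N9 carries two hydrogens and a formal positive charge, and a double bond joins them. The other molecule is an open chain, a secondary amine with a carbon-carbon double bond. C6 is one end of that double bond, and it bears H6 and a methyl group. The other end of the double bond bears one hydrogen and is linked to a carbon that holds a methyl group, a hydrogen and a methylamino group. Both new bonds meet at C2, and C2-N9 drops to a single bond. At the saddle point C2, C6 and H6 form a three-membered ring, with N9 outside it. In the product C6 bears an aminomethyl group where H6 stood: C2 now holds two hydrogens, the former H6 among them, and N9 is a neutral amino nitrogen with two hydrogens.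

Both barriers count from the separated molecules, at B3LYP-D3(BJ)/def2-SVP, with geometries and harmonic frequencies of that level, as ideal gases at 298.15 K and 1 atm each; in this class two molecules meet at the saddle point. To the electronic barrier are added the changes in zero-point energy and thermal enthalpy and the entropy term, which is minus the temperature times the change in entropy. A correction of +9.7 kcal/mol leads from this step's barrier of 20.7 kcal/mol in electronic energy to 30.4 kcal/mol in free energy. +10.8 kcal/mol is the entropy term by itself: where two molecules moved and turned freely, one unit does so at the saddle point, and the rest has become vibration. The class is counted over 38 steps: their median correction is +9.3 kcal/mol, and four in five of them fall between +7.8 kcal/mol and +10.6 kcal/mol; the step told here lies inside that range. Adding 9.3 kcal/mol to the electronic barrier of each of these steps gave the one in free energy to within 1.5 kcal/mol in at least four cases in five: the margin to keep. Here: 30.0 kcal/mol by the sum, 30.4 kcal/mol by the calculation: 0.4 kcal/mol apart, inside the margin. B3LYP-D3(BJ)/def2-SVP puts this step's electronic barrier too low: on the same geometries ωB97M-V/def2-TZVP gives 28.8 kcal/mol.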